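Let us read the groups on the reacting atoms in `N#Cc1ccc([CH:8]=[CH2:9])cc1.C[C:6](=[O:4])[O:1][OH:10]>>N#Cc1ccc([C@H:8]2[CH2:9][O:10]2)cc1.C[C:6]([OH:4])=[O:1]`. C8 carries one hydrogen and the aryl ring, and the cyano group stands para on that ring. C9 is a methylene end, joined to C8 by the drawn double bond. On the other partner, O10 carries H10 and is joined to O1. O1 in turn sits on C6, and C6 bears the methyl group and the carbonyl oxygen O4. The step drawn here, read from left to right, is an epoxidation of an alkene by a peracid (the Prilezhaev reaction). Comparing the two sides, we see that C9-O10, C8-O10 and H10-O4 form, while O10-H10 and O10-O1 break.

The forecaster reasoned from these structures alone. The forecaster reasoned that all of these changes would belong to a single event. It expected one stage through one transition state, with no intermediate. The forecaster argued that the peracid oxygen would act as the electrophile and the alkene as the nucleophile. It reasoned that the cyano group would draw electron density from the double bond through the ring, and that this would push the barrier upward. The forecaster expected O10-O1 to begin stretching as O10 leaned toward the alkene, and it reasoned that the cleavage of that bond would define the transition state. It expected the shift of H10 from O10 to O4 to complete mostly past the saddle point, with O10-O1 changing before H10-O4. It expected an early transition state, with the carbon-oxygen bonds still long and the proton only partly moved.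

Now we turn to the path. Energies are given in electronic energy at B3LYP-D3(BJ)/def2-SVP in the gas phase and a barrier is counted from the complex of the two partners, unless something else is named. The bond orders are of Wiberg's kind, in the IAO basis and the charges are IAO charges. We put a finger on O10 and write its contacts to C9, C8, O1 and H10 on the board, with H10-O4 beside them. 3% into the stretch of the path in which the bonds change, the electronic energy at B3LYP-D3(BJ)/def2-SVP in the gas phase stands at 9.4 kcal/mol above the complex of the two partners; C9-O10 is 2.28 Å long (bond order 0.08), C8-O10 is 2.58 Å long (0.05), H10-O4 is 1.72 Å long (0.10), O10-H10 is 0.99 Å long (0.75), O10-O1 is 1.49 Å long (0.90).

Where does the transition state lie? The transition state lies at 32% of the stretch of the path in which the bonds change. The blind forecast that the transition state would be early holds: at the transition state the several forming and breaking bonds stand, on average, at 27% of their change in bond order; under 40% counts as early and over 60% as late, so it is early; the per cent of the stretch measures something else, the place on the way. How do O10-O1 and C9-O10 stand at that point? O10-O1 and C9-O10 are about equally far along at the transition state. C9-O10 is further along than C8-O10 at the transition state.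

How high is the climb? It comes out as a 30.5 kcal/mol barrier above the complex of the two partners, in electronic energy at ωB97M-V/def2-TZVP//B3LYP-D3(BJ)/def2-SVP in the gas phase. Beside it stands a 19.5 kcal/mol barrier above the complex of the two partners, in electronic energy at B3LYP-D3(BJ)/def2-SVP in the gas phase. The blind forecast of 18.0 kcal/mol for the barrier in electronic energy above the complex of the two partners at B3LYP-D3(BJ)/def2-SVP in the gas phase lies 1.5 kcal/mol under the calculated value and counts as a hit.

Do the bonds change together or one after the other? The blind forecast that the path would run in one stage holds: along the path the bonds change in one stage. As to the sequence around O10, the forecast that O10-O1 would change before H10-O4 along the path holds: along the path H10-O4 lags behind O10-O1. On our board, O10-O1 has made half of its change by 34% of the stretch of the path in which the bonds change, and H10-O4 has made half of its change by 78% of that stretch. For the two carbons, along the path C8-O10 lags behind C9-O10. For H10, along the path H10-O4 and O10-H10 change together.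

We look again at C8-O10 and O10-H10. 96% into the stretch of the path in which the bonds change, the electronic energy at B3LYP-D3(BJ)/def2-SVP in the gas phase stands at 24.7 kcal/mol below the complex of the two partners; C9-O10 is 1.39 Å long (bond order 0.97), C8-O10 is 1.76 Å long (0.73), H10-O4 is 1.00 Å long (0.70), O10-H10 is 1.60 Å long (0.15), O10-O1 is 2.39 Å long (0.02). At 96% of that stretch the path is not yet at its end: the energy there lies 28.0 kcal/mol above the minimum at the product end of the path. The calculation gives a reaction energy of -52.7 kcal/mol between the minima at the two ends of the path, in electronic energy at B3LYP-D3(BJ)/def2-SVP in the gas phase.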